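In `C=[CH:8][NH:2][C:9](C)(N)[CH2:5]C>>C=[C-:8]/[NH+:2]=[C:9](\C)N.C[CH3:5]` the bond to be made is C5-H8, and the bonds to be broken are C8-H8 and C9-C5. The steps classed with this one are steps that start from one molecule, taken from two public data sets and computed anew; they share one pattern of bonds with it: a carbon-hydrogen bond forms, a carbon-carbon bond breaks, a carbon-hydrogen bond breaks and a carbon-nitrogen single bond becomes a double bond. The class takes in which changing bonds share an atom and leaves out all else in a structure; in size the members go up to 9 non-hydrogen atoms. The reactant `C=[CH:8][NH:2][C:9](C)(N)[CH2:5]C` is one open-chain molecule built around C9, a saturated carbon that bears four different groups: N2, an amino group, a methyl group and an ethyl group joined through its methylene carbon C5. C5 bears two hydrogens and the methyl group of that ethyl group. N2 carries one hydrogen and links C9 to C8. C8 is the inner carbon of a vinyl group: it is doubly bonded to a terminal methylene carbon, and H8 is the one hydrogen on it. Two molecules result. One product, `C[CH3:5]`, is ethane, with H8 as the third hydrogen on C5. In the other, `C=[C-:8]/[NH+:2]=[C:9](\C)N`, C9-N2 rises to a double bond, and N2 bears a formal positive charge beside its hydrogen. C8 now bears a formal negative charge in place of H8, and C9 is a three-connected carbon bearing N2, the amino group and the methyl group. In this class one molecule passes through the saddle point; level, geometries and harmonic frequencies: B3LYP-D3(BJ)/def2-SVP; an ideal gas, 298.15 K, 1 atm; barriers count from the minimum at the reactant end of the path. A Gibbs free energy of activation adds to the electronic barrier the changes in zero-point energy, thermal enthalpy and, times minus the temperature, entropy. This step's barrier: 79.3 kcal/mol in electronic energy, 72.4 kcal/mol in free energy; the correction is -6.9 kcal/mol. -1.3 kcal/mol is the entropy term by itself: translation and nearly all rotation of the single molecule carry through to the saddle point unchanged. The class is counted over 38 steps: their median correction is -5.9 kcal/mol, and four in five of them fall between -7.3 kcal/mol and -3.7 kcal/mol; the step told here lies inside that range. To estimate a further step of this class, take 5.9 kcal/mol off its electronic barrier and expect to be within 2.2 kcal/mol, as for at least four in five counted steps. Tried on this step: 79.3 kcal/mol with 5.9 kcal/mol taken off comes to 73.4 kcal/mol; the calculation gives 72.4 kcal/mol: 1.0 kcal/mol off, inside the margin.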